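`CO[C@:9]1(C(C)(C)C)[CH:1]=[CH:4][C:5]1=O`

A: C9 carries a methoxy group and a tert-butyl group, and its ring neighbours are the carbonyl carbon C5 and the alkene carbon C1. The ring in the reactant has four atoms. The step as drawn is `CO[C@:9]1(C(C)(C)C)[CH:1]=[CH:4][C:5]1=O>>CO/[C:9](C(C)(C)C)=[CH:1]/[CH:4]=[C:5]=O`.

B: What kind of step is that?

A: The step drawn here, read from left to right, is an electrocyclic ring opening of a cyclobutenone to a vinylketene.

B: Which bonds change?

A: C5-C9 breaks. C1-C9 rises to a double bond, C4-C1 drops to a single bond, and C5-C4 rises to a double bond.

B: What would one expect from the structures alone?

A: The forecaster reasoned that the cost would lie in stretching the ring bond. It expected the opened ring and the new conjugation to offset the lost bond. The forecaster thought that the methoxy group would assist the opening by rotating outward. It expected the tert-butyl group to destabilise the quaternary ring carbon. Both effects should pull the barrier beneath that of the unsubstituted ring. The forecaster also expected the inward tert-butyl group to leave the product above the reactant.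

B: How high is the saddle point?

A: What follows is electronic energy at ωB97M-V/def2-TZVP on geometries from B3LYP-D3(BJ)/def2-SVP in the gas phase wherever nothing else is named, with each barrier counted from the reactant at its lowest located minimum. The calculation yields a barrier in electronic energy above the reactant at its lowest located minimum at ωB97M-V/def2-TZVP//B3LYP-D3(BJ)/def2-SVP in the gas phase that comes to 29.4 kcal/mol. The blind forecast of 25.0 kcal/mol for the barrier in electronic energy above the reactant at its lowest located minimum at ωB97M-V/def2-TZVP//B3LYP-D3(BJ)/def2-SVP in the gas phase came out 4.4 kcal/mol too low.

B: Now the kinds of energy, beginning with zero-point energy.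

A: Here the step has a barrier in electronic energy with zero-point energy above the reactant at its lowest located minimum at ωB97M-V/def2-TZVP//B3LYP-D3(BJ)/def2-SVP in the gas phase that comes to 27.9 kcal/mol.

B: And enthalpy?

A: Going from electronic energy to enthalpy at B3LYP-D3(BJ)/def2-SVP in the gas phase lowers the barrier, counted from the reactant at its lowest located minimum, by 1.5 kcal/mol.

B: What about free energy?

A: The free energy of activation is the gap in free energy between the saddle point and the reactant minimum, the quantity that enters a rate expression. The harmonic treatment yields a barrier in free energy (harmonic, 1 atm) above the reactant at its lowest located minimum at ωB97M-V/def2-TZVP//B3LYP-D3(BJ)/def2-SVP in the gas phase that comes to 27.5 kcal/mol. Treating the low modes after Grimme gives a barrier in free energy (low modes after Grimme, 1 atm) above the reactant at its lowest located minimum at ωB97M-V/def2-TZVP//B3LYP-D3(BJ)/def2-SVP in the gas phase that comes to 27.7 kcal/mol.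

B: And the standard state?

A: Changing it in the harmonic treatment gives a barrier in free energy (harmonic, 1 M) above the reactant at its lowest located minimum at ωB97M-V/def2-TZVP//B3LYP-D3(BJ)/def2-SVP in the gas phase that comes to 27.5 kcal/mol. With the low modes after Grimme, the step shows a barrier in free energy (low modes after Grimme, 1 M) above the reactant at its lowest located minimum at ωB97M-V/def2-TZVP//B3LYP-D3(BJ)/def2-SVP in the gas phase that comes to 27.7 kcal/mol.

B: From which other point can the count start?

A: The path has a starting minimum of its own, and from there the step shows a barrier in electronic energy above the minimum at the reactant end of the path at ωB97M-V/def2-TZVP//B3LYP-D3(BJ)/def2-SVP in the gas phase that comes to 29.5 kcal/mol.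

B: Where does the step lead?

A: The step has a reaction energy of 0.2 kcal/mol in electronic energy between the separate, relaxed molecules of the two sides at ωB97M-V/def2-TZVP//B3LYP-D3(BJ)/def2-SVP in the gas phase. The blind forecast of 4.0 kcal/mol for the reaction energy in electronic energy between the separate, relaxed molecules of the two sides at ωB97M-V/def2-TZVP//B3LYP-D3(BJ)/def2-SVP in the gas phase came out 3.8 kcal/mol too high.

B: And along the path itself?

A: The path has a reaction energy of 1.1 kcal/mol in electronic energy between the minima at the two ends of the path at ωB97M-V/def2-TZVP//B3LYP-D3(BJ)/def2-SVP in the gas phase. It also has a reaction energy of -1.9 kcal/mol in electronic energy between the minima at the two ends of the path at B3LYP-D3(BJ)/def2-SVP in the gas phase.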